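`[H]/[N:7]=[CH:10]/C(N)(N)[CH:6](O)[OH:3]`

In step 1 C10-H6 and N7-H3 form and C6-H6 and O3-H3 break. The starting molecule is `[H]/N=C/C(N)(N)C(O)O`, written with labels as `[H]/[N:7]=[CH:10]/[C:4](N)(N)[CH:6](O)[OH:3]`. Its central carbon C4 carries four groups: two amino groups, the imine carbon C10 and the carbon C6. C10 is doubly bonded to N7, and N7 bears one hydrogen of its own. C6 bears two hydroxyl groups and the hydrogen H6. One of the hydroxyl oxygens is O3, and its hydrogen is H3. In the reactant H6 is bonded to C6 and H3 to O3; in the product the former H6 is bonded to C10 and the former H3 to N7. The change is a double hydrogen transfer between the diol group and the imine group. The neighbouring bonds adjust as the drawings require. C6-O3 rises to a double bond. C10-N7 drops to a single bond. What this leaves behind is `NCC(N)(N)C(=O)O`, with labels `N[C:4](N)([CH2:10][NH2:7])[C:6](O)=[O:3]`. C6 is now the carbon of a carboxylic acid group, C10 is a methylene carbon, and N7 is the nitrogen of a primary amino group. C4 has its two amino groups and its links to C6 and C10 on both sides of this step.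

At the saddle point the reacting atoms form a ring of six atoms: C10, H6, C6, O3, H3 and N7. How far has each of the changing bonds come in this one picture? On the terms used: charges are IAO charges and bond orders are Wiberg bond orders in the IAO basis, at B3LYP-D3(BJ)/def2-SVP on the data set's geometries. The optimised saddle point has C10-H6 at 1.77 Å and N7-H3 at 1.04 Å and C6-H6 at 1.28 Å and O3-H3 at 1.83 Å at the saddle point of step 1. For the two forming bonds the calculation finds a C10-H6 bond order of 0.24 and an N7-H3 bond order of 0.78. The two breaking bonds show a C6-H6 bond order of 0.61 and an O3-H3 bond order of 0.11. The two bonds that only change their order stand at a C6-O3 bond order of 1.35 and a C10-N7 bond order of 1.49.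

How high does this saddle point lie? All energies here are electronic energies, without zero-point or thermal corrections, at B3LYP-D3/TZVP in the gas phase; a barrier counts from the side before its step, each molecule optimised on its own. The RGD1 data set reports no path followed from any of these saddle points at a DFT level: it tied each to its reaction by a trained classifier; the energies, at B3LYP-D3/TZVP, are the set's; the bond orders and charges, at B3LYP-D3(BJ)/def2-SVP on its geometries, are ours. The hydrogen transfer comes out with a barrier of 48.5 kcal/mol for step 1. Beside it stands a reaction energy of -22.9 kcal/mol for step 1. The back reaction has a reverse barrier of 71.4 kcal/mol for step 1.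

Our convention, and no finding, settles which of several like atoms carries a label into the next step; apart from that an atom keeps its label through the whole chain.

In step 2 C6-N7 forms and C4-C6 and C10-N7 break. In the reactant of the second step, `[NH2:7][CH2:10][C:4](N)(N)[C:6](=[O:3])O`, the carbon C4 holds both the acid carbon C6 and the methylene carbon C10, and N7 is bonded to C10. In the products N7 is bonded to C6, and neither C6 nor N7 is attached to the fragment that holds C4 and C10. The amino group has changed its carbon partner, and one molecule has become two. C4-C10 rises to a double bond. The first product is `C=C(N)N`, with labels `N[C:4](N)=[CH2:10]`: an alkene whose carbon C4 bears the two amino groups and whose carbon C10 is a terminal methylene group. The other product is `NC(=O)O`, with labels `O[C:6]([NH2:7])=[O:3]`: C6 is doubly bonded to O3 and bears a hydroxyl group and the amino nitrogen N7, which makes it carbamic acid.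

At the saddle point of this step the reacting atoms form a ring of four atoms: C4, C6, N7 and C10. The computed geometry shows C6-N7 at 1.56 Å and C4-C6 at 2.04 Å and C10-N7 at 1.91 Å at the saddle point of step 2. The forming bond has a C6-N7 bond order of 0.79. The two breaking bonds have a C4-C6 bond order of 0.36 and a C10-N7 bond order of 0.50. The bond between the two carbons of the alkene has a C4-C10 bond order of 1.27. What does this four-membered arrangement cost? Here the calculation arrives at a barrier of 66.1 kcal/mol for step 2. Beside it stands a reaction energy of 6.3 kcal/mol for step 2. The back reaction has a reverse barrier of 59.9 kcal/mol for step 2.

From the first structure to the last, by the labels: C10-H6, N7-H3 and C6-N7 are there at the end and were not at the start; C6-H6, O3-H3, C4-C6 and C10-N7 were there at the start and are not at the end.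

What do two entries laid end to end say about the whole? The numbers do not say that a molecule would take this road: the data set holds each step as an entry of its own, and the joining is ours: one entry's product is the next entry's reactant, and its energies in the two entries agree within 0.05 kcal/mol.

The first matter is how the two barriers stand within the chain. Step 2 has the largest barrier, 66.1 kcal/mol, which is also the largest rise to any later saddle point: judged by electronic energy, it is the slowest step of this chain. The slowest step of this chain is not its highest point: step 2 has the largest barrier, and the highest point is the saddle point of step 1. The bookkeeping for that saddle point is this: the product of step 1 lies 22.9 kcal/mol below the starting molecule; step 2's barrier is 66.1 kcal/mol; so its saddle point lies 43.2 kcal/mol above the starting molecule.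

The second matter is the height of the chain's last side and of its top. This chain ends 16.6 kcal/mol below the starting molecule. The saddle point of step 1, 48.5 kcal/mol above the starting molecule, is the highest point of this chain.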